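`N(C(c1nn[nH]n1)=O)(C[CH:3]=[CH2:7])c1[c:1]c(C)cc(/C(=N/O)C)c1O`

How high is the barrier when the radical carbon C1 of a substituted benzene ring bonds to the allyl group held on a nearby nitrogen? The step as drawn is `N(C(c1nn[nH]n1)=O)(C[CH:3]=[CH2:7])c1[c:1]c(C)cc(/C(=N/O)C)c1O>>[CH2:7][C@H:3]1CN(c2c(O)c(cc([c:1]12)C)/C(C)=N/O)C(c1nn[nH]n1)=O`. In kind, the step is an attack of an aryl radical on an allyl group that makes a five-membered ring.

In the reactant, C1 is a ring carbon with an unpaired electron and no hydrogen. One of its ring neighbours bears a methyl group; the other bears the nitrogen. That nitrogen carries the allyl group and a carbonyl group joined to a ring of four nitrogens and one carbon. Elsewhere on the benzene ring stand a hydroxyl group and the oxime group. The allyl group is attached through its methylene carbon, which is bonded to C3, and C3 is doubly bonded to the terminal carbon C7.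

The drawn structures ask for one new bond, C3-C1, and no bond breaks. C7-C3 becomes a single bond, and in the product the unpaired electron stands on C7. C3 becomes a ring atom, and C7 a methylene group outside the new ring.

How far apart are C3 and C1 in the transition state, and how long is C7-C3 there? The optimised saddle point has a C3-C1 separation of 2.30 Å in the transition state, next to C7-C3 at 1.35 Å at the transition state. The double bond itself appears as C7-C3 at 1.32 Å at the path's start. On the other side stand C3-C1 at 1.53 Å in the path's last minimum and C7-C3 at 1.48 Å in the path's last minimum.

How high, then, is the climb, and where does the step finish? The coordinates and energies were taken from OrbMol v2, a neural network potential. For the energies, gas-phase free energy (298 K, 1 atm, Grimme's treatment of low modes) is meant, measured from the starting minimum. The computation finds a 3.5 kcal/mol barrier. For the whole step it gives a -31.1 kcal/mol reaction energy, from start to end of the path. One initial conformer lies behind the barrier. The potential approximates ωB97M-V/def2-TZVPD.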